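`F[C:3](=[CH2:1])[CH2:4][CH2:6][C:2](Cl)=[CH2:8]`

Fluorine sits on C3 and chlorine on C2. Each of these two carbons carries a methylene end through a double bond, C1 on C3 and C8 on C2. Their other neighbours, C4 and C6, are methylene carbons joined to each other. The step as drawn is `F[C:3](=[CH2:1])[CH2:4][CH2:6][C:2](Cl)=[CH2:8]>>F[C:3]([CH2:1][CH2:8][C:2](Cl)=[CH2:6])=[CH2:4]`.

Which bonds change? C1-C8 forms and C4-C6 breaks. C3-C4 rises to a double bond. C6-C2 rises to a double bond. C1-C3 drops to a single bond. C2-C8 drops to a single bond. At the transition state the reacting atoms form a ring of six atoms, in a boat shape.

As drawn, from left to right, this step is a Cope rearrangement.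

The molecules on the two sides of this step are the same, though atoms have changed places: the step is degenerate.

What would one foresee from the structures alone? The forecaster reasoned that both sides were one constitution. It expected the two ends to lie level in energy. The forecaster pictured eclipsing along the forming and breaking bonds in the boat. It expected a repulsion between C3 and C2 as well. That should put the boat barrier above the chair barrier. The forecaster thought the halogens at the nodal positions of the allyl-like fragments would change the barrier only modestly. It guessed that polarization of the array would lower the barrier slightly.

How high is the saddle point? As a convention, unless something else is named, an energy here is an electronic energy at ωB97M-V/def2-TZVP on geometries from B3LYP-D3(BJ)/def2-SVP in the gas phase and a barrier is counted from the reactant at its lowest located minimum. The saddle point carries a 46.3 kcal/mol barrier at ωB97M-V/def2-TZVP//B3LYP-D3(BJ)/def2-SVP in the gas phase, in electronic energy, above the reactant at its lowest located minimum. The blind forecast of 42.0 kcal/mol for the barrier in electronic energy above the reactant at its lowest located minimum at ωB97M-V/def2-TZVP//B3LYP-D3(BJ)/def2-SVP in the gas phase lies 4.3 kcal/mol under the calculated value.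

What happens to this barrier as the kind of energy changes? With zero-point energy the calculation has a 44.9 kcal/mol barrier at ωB97M-V/def2-TZVP//B3LYP-D3(BJ)/def2-SVP in the gas phase, in electronic energy with zero-point energy, above the reactant at its lowest located minimum. The enthalpy of activation is the enthalpy of the saddle point minus that of the reactant, which counts the thermal and pressure-volume terms beside the electronic and zero-point energy. For this step the enthalpy entry is a 44.4 kcal/mol barrier at ωB97M-V/def2-TZVP//B3LYP-D3(BJ)/def2-SVP in the gas phase, in enthalpy, above the reactant at its lowest located minimum. Harmonic free energy brings a 46.3 kcal/mol barrier at ωB97M-V/def2-TZVP//B3LYP-D3(BJ)/def2-SVP in the gas phase, in free energy (harmonic, 1 atm), above the reactant at its lowest located minimum. The other standard state brings a 46.3 kcal/mol barrier at ωB97M-V/def2-TZVP//B3LYP-D3(BJ)/def2-SVP in the gas phase, in free energy (harmonic, 1 M), above the reactant at its lowest located minimum. Treating the low modes after Grimme gives a 45.7 kcal/mol barrier at ωB97M-V/def2-TZVP//B3LYP-D3(BJ)/def2-SVP in the gas phase, in free energy (low modes after Grimme, 1 atm), above the reactant at its lowest located minimum. The other standard state then gives a 45.7 kcal/mol barrier at ωB97M-V/def2-TZVP//B3LYP-D3(BJ)/def2-SVP in the gas phase, in free energy (low modes after Grimme, 1 M), above the reactant at its lowest located minimum.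

From where is the count made? The minimum at the reactant end of the path is a starting point of its own. Counted from there, the step shows a 45.4 kcal/mol barrier at ωB97M-V/def2-TZVP//B3LYP-D3(BJ)/def2-SVP in the gas phase, in electronic energy, above the minimum at the reactant end of the path.

Where does the step lead? The path has a reaction energy of 0.0 kcal/mol at ωB97M-V/def2-TZVP//B3LYP-D3(BJ)/def2-SVP in the gas phase, in electronic energy, between the minima at the two ends of the path. The step shows a reaction energy of 0.0 kcal/mol at ωB97M-V/def2-TZVP//B3LYP-D3(BJ)/def2-SVP in the gas phase, in electronic energy, between the reactant and the product, each at its lowest located minimum. The path also carries a reaction energy of 0.0 kcal/mol at B3LYP-D3(BJ)/def2-SVP in the gas phase, in electronic energy, between the minima at the two ends of the path. The blind forecast of 0.0 kcal/mol for the reaction energy in electronic energy between the reactant and the product, each at its lowest located minimum at ωB97M-V/def2-TZVP//B3LYP-D3(BJ)/def2-SVP in the gas phase is exactly the calculated value and counts as a hit.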